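`C[C@@:4]1(c2cccc(F)c2)[CH:5]=[CH:2][O:7]1`

A: Each reactant is a four-membered ring holding one oxygen. C4 carries a methyl group and the group we vary: 3-fluorophenyl in `C[C@@:4]1(c2cccc(F)c2)[CH:5]=[CH:2][O:7]1`, difluoromethyl in `C[C@@:4]1(C(F)F)[CH:5]=[CH:2][O:7]1`. C5 is bonded to C4 and bears one hydrogen, and O7 joins C4 to C2.

B: Which bonds change on the way to the open aldehyde?

A: O7-C4 breaks and the ring opens. C2-C5 drops to a single bond, while O7-C2 and C5-C4 rise to double bonds. The varied group therefore sits directly on C4, an atom that loses a bond.

B: From the structures alone, what would one expect of that change?

A: The forecaster expected electron density to drift toward O7 and leave a partial positive charge on C4. It reasoned that the aryl ring could delocalize the orbital forming at C4, and that the meta fluorine would leave this ability in place. The forecaster expected the two fluorines of the difluoromethyl group to destabilize positive charge at C4, with no pi system there to help. The forecaster concluded that the 3-fluorophenyl member would have the lower barrier, and it guessed a size for the gap.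

The level is ωB97M-V/def2-TZVP//B3LYP-D3(BJ)/def2-SVP in the gas phase and the energies are given in electronic energy, unless something else is named; a barrier is counted from the reactant at its lowest located minimum. On the direction of the effect, the blind forecast that the 3-fluorophenyl member would have the lower barrier holds: the barrier in electronic energy above the reactant at its lowest located minimum at ωB97M-V/def2-TZVP//B3LYP-D3(BJ)/def2-SVP in the gas phase for the 3-fluorophenyl member, 26.5 kcal/mol, is lower than that for the difluoromethyl member, 27.7 kcal/mol. The blind forecast of 5.0 kcal/mol for the gap by which the 3-fluorophenyl member would lie below the other, both barriers taken in electronic energy above the reactant at its lowest located minimum at ωB97M-V/def2-TZVP//B3LYP-D3(BJ)/def2-SVP in the gas phase, came out 3.8 kcal/mol too large.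

B: And the difference itself?

A: In the calculation, the barrier in electronic energy above the reactant at its lowest located minimum at ωB97M-V/def2-TZVP//B3LYP-D3(BJ)/def2-SVP in the gas phase of the 3-fluorophenyl member lies 1.2 kcal/mol below that of the difluoromethyl member.

B: Where do the saddle points stand on the path?

A: The bond orders are of Wiberg's kind, in the IAO basis, at B3LYP-D3(BJ)/def2-SVP. On that footing, the transition state is central in both members.

B: Take the bond on the carbon we changed. How long is O7-C4 at each saddle point?

A: O7-C4 at the transition state of the difluoromethyl member, 2.02 Å, is shorter than that bond at the transition state of the 3-fluorophenyl member, 2.08 Å.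

B: Where does the step end?

A: The reaction energy in electronic energy between the separate, relaxed molecules of the two sides at ωB97M-V/def2-TZVP//B3LYP-D3(BJ)/def2-SVP in the gas phase for the 3-fluorophenyl member, -23.9 kcal/mol, is lower than that for the difluoromethyl member, -19.4 kcal/mol.

B: Is there a second pair of barriers to set beside these?

A: The barrier in electronic energy above the reactant at its lowest located minimum at B3LYP-D3(BJ)/def2-SVP in the gas phase for the difluoromethyl member, 24.8 kcal/mol, is higher than that for the 3-fluorophenyl member, 21.9 kcal/mol.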